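`C[Si](C)(C)C[N:7]=[N+:6]=[N-:1].FC[C:9]#[CH:5]`

Five atoms form the ring in which the bonds change: the three nitrogens N7, N6 and N1 and the two alkyne carbons C5 and C9. The step as drawn is `C[Si](C)(C)C[N:7]=[N+:6]=[N-:1].FC[C:9]#[CH:5]>>C[Si](C)(C)C[n:7]1[n:6][n:1][c:9](CF)[cH:5]1`.

Read across the arrow, N7 bonds to C5 and N1 bonds to C9. Two new bonds form, N7-C5 and N1-C9, so the three nitrogens and the two carbons close into one ring. The silicon-bearing methylene group stays on N7, and the fluoromethyl group stays on C9.

The step drawn here, read from left to right, is a 1,3-dipolar cycloaddition of an azide to an alkyne.

How high is the saddle point of this step? From which zero is that height counted? What becomes of the number on other levels and in a surrounding medium?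

Throughout, energies are given in electronic energy at ωB97M-V/def2-TZVP//B3LYP-D3(BJ)/def2-SVP in the gas phase and a barrier is counted from the separated molecules, unless something else is named. The step then has a barrier of 16.0 kcal/mol above the separated molecules, in electronic energy at ωB97M-V/def2-TZVP//B3LYP-D3(BJ)/def2-SVP in the gas phase.

What happens to the number when the zero moves? The two partners can first meet in a complex, and that minimum at the reactant end of the path is a starting point of its own. The same saddle point then has a barrier of 19.5 kcal/mol above the complex of the two partners, in electronic energy at ωB97M-V/def2-TZVP//B3LYP-D3(BJ)/def2-SVP in the gas phase.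

How far apart do the two zeros lie on the level of the geometries? Counted from the complex of the two partners the barrier in electronic energy at B3LYP-D3(BJ)/def2-SVP in the gas phase is 5.0 kcal/mol higher than counted from the separated molecules. Keep basis-set superposition in mind: with a double-zeta basis, partners that sit close use each other's basis functions, so the complex and the saddle point both come out a few kcal/mol too low relative to the separated molecules.

What does another level do to the height? On the geometries optimised at B3LYP-D3(BJ)/def2-SVP, the saddle point's and those of the minima on both sides, the barrier in electronic energy above the separated molecules in the gas phase comes to 10.6 kcal/mol at B3LYP-D3(BJ)/def2-SVP, 14.6 kcal/mol at B3LYP/6-31G(d), 16.0 kcal/mol at M06-2X/6-311+G(d,p), 18.3 kcal/mol at M06-2X/def2-TZVP and 16.0 kcal/mol at ωB97M-V/def2-TZVP.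

Each of these can also be read as a shift from the level that made the geometries. To begin with, in electronic energy in the gas phase, the change from B3LYP-D3(BJ)/def2-SVP to B3LYP/6-31G(d)//B3LYP-D3(BJ)/def2-SVP raises the barrier, counted from the separated molecules, by 4.0 kcal/mol. Next, in electronic energy in the gas phase, the change from B3LYP-D3(BJ)/def2-SVP to M06-2X/6-311+G(d,p)//B3LYP-D3(BJ)/def2-SVP raises the barrier, counted from the separated molecules, by 5.4 kcal/mol. Then, with the third of these levels, in electronic energy in the gas phase, the change from B3LYP-D3(BJ)/def2-SVP to M06-2X/def2-TZVP//B3LYP-D3(BJ)/def2-SVP raises the barrier, counted from the separated molecules, by 7.7 kcal/mol.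

What does a continuum around the molecules do? Two solvents remain, each with two models. For the first solvent, the barrier, counted from the separated molecules, rises by 1.8 kcal/mol on the way from the gas phase into a conductor-like polarizable continuum model of acetonitrile, at B3LYP-D3(BJ)/def2-SVP, in electronic energy. With its second model, the barrier, counted from the separated molecules, moves by 0.6 kcal/mol on the way from the gas phase into the SMD (solvation model based on density) continuum model of acetonitrile, at B3LYP-D3(BJ)/def2-SVP, in electronic energy: the two values count as about the same. Turning to the other solvent, the barrier, counted from the separated molecules, rises by 1.1 kcal/mol on the way from the gas phase into a conductor-like polarizable continuum model of toluene, at B3LYP-D3(BJ)/def2-SVP, in electronic energy. With the second model here, the barrier, counted from the separated molecules, moves by 0.3 kcal/mol on the way from the gas phase into the SMD (solvation model based on density) continuum model of toluene, at B3LYP-D3(BJ)/def2-SVP, in electronic energy: the two values count as about the same.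

Where does the step lead? The path has a -74.6 kcal/mol reaction energy between the minima at the two ends of the path, in electronic energy at B3LYP-D3(BJ)/def2-SVP in the gas phase. The step shows a -76.2 kcal/mol reaction energy between the minima at the two ends of the path, in electronic energy at ωB97M-V/def2-TZVP//B3LYP-D3(BJ)/def2-SVP in the gas phase.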